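Bonds made and broken, read off `O=[c:9]1[o:6][c:2](C2CCCC2)[n:4][s:3]1>>O=[C:9]=[O:6].C1CCC([C:2]#[N+:4][S-:3])C1`: none made between atoms that start unbonded, while C2-O6 and S3-C9 are broken. The step drawn here, read from left to right, is a loss of carbon dioxide from a 1,3,4-oxathiazol-2-one to a nitrile sulfide.

The left side is a single molecule, a five-membered ring running C9, O6, C2, N4, S3 and back to C9. C9 carries an exocyclic carbonyl oxygen with no label and is bonded to O6 and S3 in the ring. C2 sits between O6 and N4 and carries the cyclopentyl group, attached through one of that group's ring carbons. No labelled atom bears a hydrogen, and the reactant has no formal charges.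

The right side has two molecules. One is carbon dioxide, `O=[C:9]=[O:6]`, with C9 double-bonded to O6 and to the unlabelled oxygen. The other is the nitrile sulfide `C1CCC([C:2]#[N+:4][S-:3])C1`, an open chain of C2, N4 and S3 with the cyclopentyl group on C2. Cutting C2-O6 and S3-C9 opens the ring and splits it into these two fragments. C9-O6 rises to a double bond. C2-N4 is a triple bond on the product side. N4 carries a formal positive charge there, and S3 a formal negative charge, as a terminal atom bonded to N4 alone.

All energies are electronic energies in the gas phase; reaction energies are differences between the separate, relaxed molecules of the two sides; the geometries come from B3LYP-D3(BJ)/def2-SVP and stay the same at both levels. At M06-2X/def2-TZVP this step's reaction energy is 17.1 kcal/mol; at ωB97M-V/def2-TZVP it is 21.7 kcal/mol; the shift is +4.6 kcal/mol. For this class (261 counted steps), the median shift is +4.7 kcal/mol and eight of ten fall between +4.4 kcal/mol and +5.0 kcal/mol; among those counted, this step lies inside that span. With a further step of this class in hand, the class's rule gives its reaction energy at ωB97M-V/def2-TZVP as the one at M06-2X/def2-TZVP plus 4.7 kcal/mol, allowing 0.3 kcal/mol, that span's farthest reach from its median; what the margin covers is the shift's spread among the counted steps, not the error of either level. Applied to this step, the rule turns 17.1 kcal/mol into 21.8 kcal/mol (plus 4.7 kcal/mol), where ωB97M-V/def2-TZVP gives 21.7 kcal/mol, 0.1 kcal/mol away, inside the margin.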